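Let us put on the board what the forecaster could see, and what stayed hidden from it. It had the two drawn structures, the reactant `C[C@@H](O)[C@@H:6]1[O:3][CH2:4]1` and the product `C[C@@H](O)[CH2:6][O+:3]=[CH-:4]`, and it was told which bonds change. No number of the calculation was in its hands.

We read the drawing ourselves. The reactant holds a ring of three atoms, C6, O3 and C4. C6 carries the side chain with the hydroxyl group and the methyl group. H4 sits on C4. In the product the ring is open. C6-C4 breaks. C4-H4 breaks, and C6-H4 forms, so the hydrogen has crossed from one ring carbon to its neighbour. O3 stays bound to both carbons, drawn with a formal positive charge, and C4 is drawn with a formal negative charge. The reacting atoms C4, H4 and C6 make a ring of three at the transition state.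

Now the forecast. The forecaster reasoned that the side chain could give only weak help to the reacting centre. It thought that the hydroxyl group would hand over neither a proton nor a lone pair there. In the forecaster's view the only support for the product should come from the lone pair on O3 feeding into C4. It reasoned that the product should lie above the reactant in energy, and that the barrier should lie above the product. From this the forecaster expected a costly step. The forecaster argued that a step so strongly uphill should have a transition state that looks like the product. It therefore expected C6-C4 to be stretched beyond its ring value, and it expected C6-H4 to be somewhat longer than an ordinary bond from carbon to hydrogen.

We turn to the geometry. In the ring the calculation gives C6-C4 at 1.47 Å at the reactant end of the path and C4-H4 at 1.10 Å. At the saddle point it gives 1.18 Å for C6-H4 and 1.55 Å for C4-H4 and 1.87 Å for C6-C4 at the transition state. For the travelling hydrogen, C4-H4 at the transition state, 1.55 Å, is longer than C6-H4, 1.18 Å.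

How far has each bond changed? A word on the bookkeeping: bond orders are Wiberg bond orders in the IAO basis and charges are IAO charges, at B3LYP-D3(BJ)/def2-SVP. By this count, C6-H4 has covered 70% of the way to its product bond order at the transition state, and C6-C4 has covered 66% of the way to its product bond order. For the bond that H4 leaves, C4-H4 has covered 74% of the way to its product bond order. The calculation adds that on average the three forming and breaking bonds stand at 70% of their change in bond order, and that along the path the bonds change in one stage.

Now we need energies, and a convention for them: what follows is electronic energy at ωB97M-V/def2-TZVP on geometries from B3LYP-D3(BJ)/def2-SVP in the gas phase wherever nothing else is named, with each barrier counted from the minimum at the reactant end of the path. For the height of the saddle point the calculation gives a barrier of 77.5 kcal/mol in electronic energy above the minimum at the reactant end of the path at ωB97M-V/def2-TZVP//B3LYP-D3(BJ)/def2-SVP in the gas phase. For the open product it gives a reaction energy of 47.1 kcal/mol in electronic energy between the minima at the two ends of the path at ωB97M-V/def2-TZVP//B3LYP-D3(BJ)/def2-SVP in the gas phase.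

That leaves the guesses, one by one. On the barrier: the blind forecast of 78.0 kcal/mol for the barrier in electronic energy above the minimum at the reactant end of the path at ωB97M-V/def2-TZVP//B3LYP-D3(BJ)/def2-SVP in the gas phase came out 0.5 kcal/mol too high, which counts as a hit. On the ring bond that opens: the blind forecast of 2.15 Å for C6-C4 at the transition state came out 0.28 Å too long. On the bond to the hydrogen: the forecast of 1.35 Å for C6-H4 came out 0.17 Å too long. On the place of the saddle point along the path: the blind forecast that the transition state would be late holds: the transition state is late.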